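Read the groups off the drawing: `C[C:4](/[CH:5]=[N:1]/c1ccc(C(F)(F)F)cc1)=[N+:7]=[N-:3]>>C[c:4]1[cH:5][n:1](-c2ccc(C(F)(F)F)cc2)[n:3][n:7]1`. The step drawn here, read from left to right, is a ring closure of an alpha-diazoimine to a 1,2,3-triazole.

Start on the left of the arrow. C4 is the diazo carbon. It carries a methyl group and is joined by a single bond to C5, and a double bond ties it to N7, the middle nitrogen of the diazo group, which bears the formal plus charge. N3, at the end of that group, bears the formal minus charge. C5 carries one hydrogen and is double-bonded to N1, the imine nitrogen. N1 carries a benzene ring, and that ring has a trifluoromethyl group on the carbon para to N1.

Five atoms stand in one open chain: N3, N7, C4, C5, N1. The ends of that chain are the atoms that meet: N1-N3 forms, and this new bond closes a five-membered ring. In the drawn product, C5-C4 rises to a double bond, and N1-C5 and C4-N7 each drop to a single bond. N3 and N7 stand in the ring with no group on either, and the product carries no formal charges. N1 had two neighbours on the left of the arrow and has three on the right: C5, N3 and the benzene ring.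

The structures are the gas-phase ones throughout, and a solvent model is laid on them in single-point calculations; each barrier stands above the minimum at the reactant end of the path; the barriers told here are electronic energies, all at B3LYP-D3(BJ)/def2-SVP. From the gas phase to a conductor-like polarizable continuum model of acetonitrile this step's barrier goes from 6.9 kcal/mol to 7.6 kcal/mol, a shift of +0.7 kcal/mol with the change of medium. Taking the 39 counted steps of the class together, the median shift of the barrier is +0.8 kcal/mol; eight of ten lie between +0.7 kcal/mol and +1.0 kcal/mol; this step is one of the counted; it lies at the lower edge of that span. As for a further step of this class, add 0.8 kcal/mol to the value in the gas phase, and the result estimates that step's barrier in the conductor-like model of acetonitrile; the margin that goes with the estimate is 0.2 kcal/mol, the farthest that the span runs from its median; the margin speaks of the shift alone and leaves open whether the continuum model is right. This step's barrier by the rule is 6.9 kcal/mol plus 0.8 kcal/mol, which is 7.7 kcal/mol; the barrier computed in the conductor-like model of acetonitrile is 7.6 kcal/mol; the two lie 0.1 kcal/mol apart, inside the margin; without the 0.8 kcal/mol of the rule the gap is 0.7 kcal/mol.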